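`[Rh+2:6]<-1<-2<-3<-4(<-[c]5([c-]4(C)[c]3(C)[c]2(C)[c]51C)C)([O:3]C(C)=[O:2])<-[n:5]1c2c(cnn2Cc2ccncc2)c(C(=O)O)cc1-c1cccn[cH:1]1`

The organic partner is a fused pair of rings, a pyridine and a pyrazole, held on the rhodium Rh6 through the ring nitrogen N5. A second pyridine ring hangs from the carbon beside N5, and in that ring C1, which carries H1, stands next to the ring nitrogen. `[Rh+2:6]<-1<-2<-3<-4(<-[c]5([c-]4(C)[c]3(C)[c]2(C)[c]51C)C)([O:3]C(C)=[O:2])<-[n:5]1c2c(cnn2Cc2ccncc2)c(C(=O)O)cc1-c1cccn[cH:1]1>>[Rh+2:6]<-1<-2<-3<-45(<-[n:5]6c7c(c(C(O)=O)cc6-c6cccn[c:1]56)cnn7Cc5ccncc5)(<-[O:3]=C(C)[OH:2])<-[c]5(C)[c]4([c]1(C)[c]2([c-]35C)C)C` What sits on the metal? At the start Rh6 holds pentamethylcyclopentadienyl and acetate. Behind both geometries and energies stands OrbMol v2 (a neural network potential). In the drawing Rh6-C1 and H1-O2 form while C1-H1 breaks. What happens here is a metalation of an aromatic carbon by rhodium, with the proton passed to a bound carboxylate. The start is the form with one carboxylate arm free, and the cost of getting there from the chelate is not counted. This is one step of the cycle, from a complex treated as already formed. The system is a singly charged cation, taken without a counterion.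

A forecaster saw the structures, the kind of step and a remark on the starting form, and no number, and it read a cationic, electron-poor rhodium with the free oxygen O2 poised as an internal base, which pointed to a concerted deprotonation through a six-membered arrangement. It judged H1 fairly acidic, as C1 stands directly beside the nitrogen of the pendant ring. Against that it weighed an electron-poor ring that gives the metal little, a ring nitrogen whose lone pair repels the incoming metal and acetate, and a core that must twist while its pyrazole side crowds the methylated ring, and it settled on a moderate barrier. For the product it set a strong metal to aryl bond against the loss of anionic acetate, now neutral acetic acid on O3, a change it took as normally slightly uphill. The new O2-H1 group, it reasoned, could hydrogen bond to the adjacent pyridine nitrogen and offset much of that cost, leaving the step almost thermoneutral and slightly positive. It pictured a saddle point moderately late, with Rh6-C1 almost formed and C1-H1 substantially stretched but still unbroken.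

OrbMol v2 imitates ωB97M-V/def2-TZVPD, and a small network trained at that level on like steps corrected the electronic energies. Zero-point energy is not part of the electronic energies, and a hydrogen moves in this step. Counting starts at the starting minimum, with gas-phase electronic energy. The path passes over a saddle point 5.4 kcal/mol above the start. A single initial conformer lies behind the barrier. For the barrier the forecast stood at 15.0 kcal/mol, 9.6 kcal/mol too high. The step ends 17.4 kcal/mol below its start, and for end minus start the guess was 1.5 kcal/mol, 18.9 kcal/mol too high.

How far does C1 have to travel? At the outset Rh6-C1 is 2.74 Å, at the top 2.23 Å, at the finish 2.00 Å. The guess for Rh6-C1 at the saddle point, 2.21 Å, proved 0.02 Å too short. And the proton? C1-H1 is 1.09 Å at the outset and 1.30 Å at the top, and on C1-H1 at the saddle the forecaster gave 1.36 Å, which is 0.06 Å too long. H1-O2 runs from 1.37 Å at the top to 0.97 Å at the finish. The angle C1-H1-O2 is 159° at the top. What happens around the metal? Rh6-O3 is 2.03 Å at the outset, 2.10 Å at the top and 2.17 Å at the finish. At the top the angle O3-Rh6-C1 comes to 100°, and the angle N5-Rh6-C1 is 76° at the top and 78° at the finish.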